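Let's put the step on the board: `CN1[CH2:7][CH:2]=[C:1](C2CCC2)[CH2:9]1>>Cn1[cH:7][cH:2][c:1](C2CCC2)[cH:9]1.[H][H]`. We read the left side together. The five-membered ring holds one nitrogen and four carbons, and the nitrogen carries a methyl group. On either side of the nitrogen stand C7 and C9, and each of these two carbons bears two hydrogens, of which one departs: H7 from C7 and H9 from C9. C9 is bonded to C1, and C1 carries the cyclobutyl group. C7 is bonded to C2, and C2 and C1 share the double bond of the ring. The cyclobutyl group therefore stands on a reacting atom, directly next to C9, and the methyl group stands on the nitrogen between the two carbons that give up hydrogen.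

As drawn, from left to right, this step is a loss of dihydrogen from a five-membered ring (a 1,4-elimination across the ring).

Reading across the arrow, H7-C7 breaks, C9-H9 breaks, and H7-H9 forms. Inside the ring, C7-C2 and C1-C9 gain double-bond character, and C2-C1 drops to a single bond.

The saddle point and the minima on both sides were optimised at B3LYP-D3(BJ)/def2-SVP. Every other level we take up is a single point on those geometries. How high does this step stand above the reactant? What does the reaction energy come to? And how far do these two numbers differ from level to level?

Unless something else is named, an energy here is an electronic energy at B3LYP-D3(BJ)/def2-SVP in the gas phase, and a barrier is counted from the reactant at its lowest located minimum. The calculation finds a 46.3 kcal/mol barrier in electronic energy above the reactant at its lowest located minimum at B3LYP-D3(BJ)/def2-SVP in the gas phase. Between the two sides of the arrow, we have a reaction energy of 5.5 kcal/mol in electronic energy between the separate, relaxed molecules of the two sides at B3LYP-D3(BJ)/def2-SVP in the gas phase.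

Now the other levels, one name after another. We take B3LYP/6-31G(d) next. This single point delivers a 50.8 kcal/mol barrier in electronic energy above the reactant at its lowest located minimum at B3LYP/6-31G(d)//B3LYP-D3(BJ)/def2-SVP in the gas phase. For the two sides, it delivers a reaction energy of 5.8 kcal/mol in electronic energy between the separate, relaxed molecules of the two sides at B3LYP/6-31G(d)//B3LYP-D3(BJ)/def2-SVP in the gas phase. In electronic energy in the gas phase, the change from B3LYP-D3(BJ)/def2-SVP to B3LYP/6-31G(d)//B3LYP-D3(BJ)/def2-SVP raises the barrier, counted from the reactant at its lowest located minimum, by 4.5 kcal/mol.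

What about M06-2X/6-31G(d), with the same basis set? It returns a 50.7 kcal/mol barrier in electronic energy above the reactant at its lowest located minimum at M06-2X/6-31G(d)//B3LYP-D3(BJ)/def2-SVP in the gas phase. Alongside stands a reaction energy of 8.6 kcal/mol in electronic energy between the separate, relaxed molecules of the two sides at M06-2X/6-31G(d)//B3LYP-D3(BJ)/def2-SVP in the gas phase. In electronic energy in the gas phase, the change from B3LYP-D3(BJ)/def2-SVP to M06-2X/6-31G(d)//B3LYP-D3(BJ)/def2-SVP raises the barrier, counted from the reactant at its lowest located minimum, by 4.5 kcal/mol.

Then M06-2X/def2-TZVP keeps that name and takes a different basis set. On this single point we read a 49.5 kcal/mol barrier in electronic energy above the reactant at its lowest located minimum at M06-2X/def2-TZVP//B3LYP-D3(BJ)/def2-SVP in the gas phase. Beside it we write a reaction energy of 5.3 kcal/mol in electronic energy between the separate, relaxed molecules of the two sides at M06-2X/def2-TZVP//B3LYP-D3(BJ)/def2-SVP in the gas phase. In electronic energy in the gas phase, the change from B3LYP-D3(BJ)/def2-SVP to M06-2X/def2-TZVP//B3LYP-D3(BJ)/def2-SVP raises the barrier, counted from the reactant at its lowest located minimum, by 3.2 kcal/mol.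

Two levels remain, one name with two basis sets. The first of them brings a 45.4 kcal/mol barrier in electronic energy above the reactant at its lowest located minimum at PBE0-D3(BJ)/def2-SVP//B3LYP-D3(BJ)/def2-SVP in the gas phase. With it comes a reaction energy of 8.6 kcal/mol in electronic energy between the separate, relaxed molecules of the two sides at PBE0-D3(BJ)/def2-SVP//B3LYP-D3(BJ)/def2-SVP in the gas phase. In electronic energy in the gas phase, the change from B3LYP-D3(BJ)/def2-SVP to PBE0-D3(BJ)/def2-SVP//B3LYP-D3(BJ)/def2-SVP moves the barrier, counted from the reactant at its lowest located minimum, by 0.9 kcal/mol, which counts as about the same.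

On the board's remaining line, we enter a 45.7 kcal/mol barrier in electronic energy above the reactant at its lowest located minimum at PBE0-D3(BJ)/def2-TZVP//B3LYP-D3(BJ)/def2-SVP in the gas phase. Next to that goes a reaction energy of 8.0 kcal/mol in electronic energy between the separate, relaxed molecules of the two sides at PBE0-D3(BJ)/def2-TZVP//B3LYP-D3(BJ)/def2-SVP in the gas phase. In electronic energy in the gas phase, the change from B3LYP-D3(BJ)/def2-SVP to PBE0-D3(BJ)/def2-TZVP//B3LYP-D3(BJ)/def2-SVP moves the barrier, counted from the reactant at its lowest located minimum, by 0.6 kcal/mol, which counts as about the same.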